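Two bonds have to be broken and two have to be built up in `COC(=O)[c:9]1[n:4][n:5][n:1](-c2ccc(C(C)=O)cc2)[n:8]1>>COC(=O)[C:9]#[N+:8][N-:1]c1ccc(C(C)=O)cc1.[N:4]#[N:5]`: C9-N4 and N1-N5 break, and C9-N8 and N5-N4 end as the triple bonds drawn on the right. The step drawn here, read from left to right, is a loss of dinitrogen from a 2,5-disubstituted tetrazole to a nitrile imine.

The reactant is a single molecule, and its tetrazole ring has five members, one carbon and four nitrogens. Going round that ring by the labels, C9 is bonded to N4, N4 to N5, N5 to N1, N1 to N8, and N8 back to C9. Cutting C9-N4 and N1-N5 takes out the adjacent pair N4 and N5 as one unit, and that unit leaves as dinitrogen, `N#N`. The other three ring atoms, C9, N8 and N1, stay connected as an open chain in `COC(=O)[C:9]#[N+:8][N-:1]c1ccc(C(C)=O)cc1`, with N8 in the middle. That chain is the nitrile imine. As drawn, it carries a positive formal charge on N8 and a negative formal charge on N1, and C9 is joined to N8 by a triple bond. The reactant as drawn carries no formal charges.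

Of the five ring atoms, two bear a group. C9 carries a methyl ester, attached through the ester carbonyl carbon, and the carbonyl group therefore stands directly next to the carbon from which N4 departs. N1 carries a benzene ring, bound through one of its ring carbons, and that benzene ring has an acetyl group on the opposite carbon, para to N1. N4, N5 and N8 bear no substituent. The ester stays on C9 and the aryl group stays on N1, and these two groups cap the two ends of the chain on the right. The ester group and the acetyl group keep all their bonds as drawn.

Every connection in the two products already exists in the reactant, and one molecule becomes two. Both bonds that break lie in the tetrazole ring, one at each end of the N5-N4 unit, C9-N4 at N4 and N1-N5 at N5.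

At B3LYP-D3(BJ)/def2-SVP in the gas phase: electronic energies, counted from the minimum at the reactant end of the path; a bond's progress is the share made of its change in Wiberg bond order between the path's two ends. The step has a barrier of 34.3 kcal/mol and a reaction energy of +13.5 kcal/mol. The saddle point has C9-N4 at 1.79 Å (bond order 0.49) and N1-N5 at 2.37 Å (bond order 0.20). There the two breaking bonds have come 73% of their way on the mean; in its class, 256 steps computed alike, the median is 68% and eight of ten lie between 67% and 70%: this step lies over the upper end of that span. Cut in two at their median reaction energy, +19.1 kcal/mol, these steps stand so: the less uphill half has its saddle points at a median of 68%, the other half at 68%: within a point of each other: in this class the two halves do not part; this step is of the less uphill half. Three classes, computed alike and ordered by their median reaction energies, each with that median and, behind it, the median of how far the bonds have come at its saddle points: 244 steps of the kind a [4+2] cycloaddition of an alpha-oxoketene with an alkyne to a 4H-pyran-4-one: -58.4 kcal/mol, 24%; 62 steps of the kind a 1,3-dipolar cycloaddition of a nitrone to an imine: -12.4 kcal/mol, 44%; this step's own class, 256 steps: +19.1 kcal/mol, 68%. A next step of this step's class has 2 points to allow for around the class's median: eight of ten or more of its steps keep within that.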